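Start at the reactant end of the path, with the two partners as a synthetic chemist puts them on the page: `C[Si:9]Cl.Brc1ccc([SiH3:6])cc1>>C[Si@H:9](Cl)[SiH2:6]c1ccc(Br)cc1`. The step drawn here, read from left to right, is an insertion of a silylene into the Si-H bond of a hydrosilane. The silylene in this step bears a chlorine atom on its silicon.

Read the left side atom by atom. Si9 carries a methyl group and a chlorine atom and nothing else, two bonds in all. The other partner is a benzene ring with bromine on one carbon and, on the carbon opposite, Si6, which holds three hydrogens; one of them is named H6. Now read the right side. Si9 has four neighbours there: the methyl group, the chlorine atom, the former H6 and Si6. These are four different groups, and the drawing marks the handedness of Si9. Si6 keeps the ring and two hydrogens, and the two silicon atoms are joined in one chain. The ring and its bromine look the same on both sides of the arrow, and so do the methyl group and the chlorine atom on Si9.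

That leaves three changes on the drawing: Si9-Si6 forms, Si9-H6 forms, and Si6-H6 breaks. Of these three, Si6-H6 is the one bond present on the left. What a chemist wants from the calculation is plain: the distances on the way, the height of the top, and the energy across the whole step.

Unless something else is named, an energy here is an electronic energy at B3LYP-D3(BJ)/def2-SVP in the gas phase and a barrier is counted from the complex of the two partners. The bond orders are of Wiberg's kind, in the IAO basis and the charges are IAO charges.

Take the three atoms Si9, Si6 and H6 on the climb and read their distances: at 26% of the stretch of the path in which the bonds change, the electronic energy at B3LYP-D3(BJ)/def2-SVP in the gas phase is 2.1 kcal/mol above the complex of the two partners, with Si9-Si6 at 2.81 Å (bond order 0.23), Si9-H6 at 1.98 Å (0.23), Si6-H6 at 1.53 Å (0.71).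

Where does the transition state lie? The transition state is reached at 69% of the stretch of the path in which the bonds change. How high is it? The step faces a barrier that comes to 8.0 kcal/mol above the complex of the two partners, in electronic energy at B3LYP-D3(BJ)/def2-SVP in the gas phase. A second calculation gives a barrier that comes to 6.6 kcal/mol above the complex of the two partners, in electronic energy at ωB97M-V/def2-TZVP//B3LYP-D3(BJ)/def2-SVP in the gas phase.

How far through their change do Si9-Si6, Si9-H6 and Si6-H6 stand at that top? At the transition state the three forming and breaking bonds stand, on average, at 58% of their change in bond order; under 40% counts as early and over 60% as late, so it is central; the per cent of the stretch measures something else, the place on the way. Along the path the bonds change in one stage.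

On the other side of the top, keep an eye on H6 and on its two silicon neighbours, Si9 and Si6: at 97% of the stretch of the path in which the bonds change, the electronic energy at B3LYP-D3(BJ)/def2-SVP in the gas phase is 1.2 kcal/mol below the complex of the two partners, with Si9-Si6 at 2.32 Å (bond order 0.89), Si9-H6 at 1.54 Å (0.86), Si6-H6 at 2.26 Å (0.07). The point at 97% of that stretch is not the path's end: its energy stands 39.7 kcal/mol above the minimum at the product end of the path. The step comes with a reaction energy that comes to -40.9 kcal/mol between the minima at the two ends of the path, in electronic energy at B3LYP-D3(BJ)/def2-SVP in the gas phase.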